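Question: in the step `O=c1o[cH:4][cH:5][c:6](-c2ccccc2)[cH:1]1.CO[C:2]#[CH:9]>>CO[C:2]1=[CH:9][C@@H:1]2C(=O)O[C@H:4]1[CH:5]=[C:6]2c1ccccc1`, which bonds change between which atoms, and how large is the barrier? As drawn, from left to right, this step is a Diels-Alder reaction of a 2-pyrone with an alkyne. In the pyrone, C1 is a ring carbon with one hydrogen and stands next to the carbonyl carbon; C4, also with one hydrogen, is bonded to the ring oxygen. The other ring neighbour of C1 is C6, which carries the phenyl group, and C5, with one hydrogen, links C6 to C4. As drawn, the diene of the ring runs C4, C5, C6, C1, with double bonds between C4 and C5 and between C6 and C1. In the alkyne, C2 carries the methoxy group through its oxygen, and C9 is the terminal carbon with one hydrogen. Two bonds form: C1-C9 joins the terminal alkyne carbon to the carbon beside the carbonyl, and C4-C2 joins the methoxy-bearing carbon to the carbon on the ring oxygen. C5-C4 drops to a single bond, C1-C6 drops to a single bond, and C6-C5 rises to a double bond. C9-C2, a triple bond in the alkyne, is a double bond in the product. C1 and C4 are bridgeheads in the product, each with one hydrogen and each drawn as a defined stereocentre. Three bridges of two atoms link them: C9 and C2; C5 and C6; and the carbonyl carbon with the ring oxygen. Every barrier is taken from the separated molecules; no structure was relaxed in a solvent model: each such model acts on the gas-phase geometries as they are; the barriers told here are electronic energies, all at B3LYP-D3(BJ)/def2-SVP. For this step a barrier of 17.9 kcal/mol in the gas phase stands beside one of 19.5 kcal/mol in a conductor-like polarizable continuum model of acetonitrile: the change of medium shifts the barrier by +1.6 kcal/mol. Among the steps counted for the class, 389 in all, eight of ten shifts lie from +0.4 kcal/mol to +2.2 kcal/mol, around a median of +1.3 kcal/mol; this step is one of the counted; it lies within that span. Should a further step of the class come up, the barrier in the gas phase plus 1.3 kcal/mol serves as the estimate of the one in the conductor-like model of acetonitrile, in most cases within 0.9 kcal/mol (so far does the span reach from its median); such a margin leaves the continuum model's own error aside; more than half of the median shift is margin here (0.9 kcal/mol of 1.3 kcal/mol): the direction carries to a further step, the size much less so. Carried out on this step, the rule gives 17.9 kcal/mol plus 1.3 kcal/mol, that is 19.2 kcal/mol; the barrier computed in the conductor-like model of acetonitrile is 19.5 kcal/mol; the gap, 0.3 kcal/mol, lies inside the margin; without the 1.3 kcal/mol of the rule the gap is 1.6 kcal/mol.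

How often such an estimate holds was counted on some computed cases of the class; for further cases it may hold less often.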